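Look at the two molecules as drawn before you think about any energy. One molecule is `c1ccc([C:1]#[N+:2][S-:5])cc1`. A phenyl ring sits on C1, C1 is joined to N2, and N2 is joined to S5, which carries nothing further. The drawing puts a formal plus charge on N2 and a formal minus charge on S5. The other molecule is `CO[C:6](C)=[CH2:8]`. Here C6 carries a methyl group and a methoxy group, while C8 is a plain methylene end.

What can these two make? Each of C1 and S5 can take one carbon of the alkene. The product is a five-membered ring holding one sulfur and one nitrogen. You can join the pieces in two ways, and each way has a name. On the substituted carbon at carbon path, drawn `c1ccc([C:1]#[N+:2][S-:5])cc1.CO[C:6](C)=[CH2:8]>>CO[C@:6]1(C)[C:1](c2ccccc2)=[N:2][S:5][CH2:8]1`, C1-C6 and S5-C8 form. On the substituted carbon at sulfur path, drawn `c1ccc([C:1]#[N+:2][S-:5])cc1.CO[C:6](C)=[CH2:8]>>CO[C@@:6]1(C)[S:5][N:2]=[C:1](c2ccccc2)[CH2:8]1`, C1-C8 and S5-C6 form. Two bonds form on each path, and on each C6-C8 drops to a single bond and C1-N2 drops from a triple to a double bond. The difference lies in which alkene carbon meets C1 and which meets S5.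

What would you expect from the structures alone? The forecaster reasoned that C1 would be the electrophilic end of the chain and S5 the nucleophilic end. The forecaster thought that the methoxy group would push electron density onto C8. It reasoned that C8 would then be the nucleophilic end of the alkene and C6 the electron-poor end. The forecaster expected that this electronic pairing would put C8 against C1 and C6 against S5. It argued that the phenyl ring on C1 would get in the way of the two groups on C6 in the other orientation. The forecaster judged that the two effects would reinforce each other. The forecaster expected that the substituted carbon at sulfur path would have the lower barrier, and it guessed a figure for the gap between the two barriers.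

Here the level is ωB97M-V/def2-TZVP//B3LYP-D3(BJ)/def2-SVP in the gas phase, energies are told in electronic energy and a barrier is measured from the separated molecules, save where something else is named. On the order of the two barriers, the blind forecast that the substituted carbon at sulfur path would have the lower barrier holds: the barrier in electronic energy above the separated molecules at ωB97M-V/def2-TZVP//B3LYP-D3(BJ)/def2-SVP in the gas phase on the substituted carbon at carbon path, 16.6 kcal/mol, is higher than that on the substituted carbon at sulfur path, 11.9 kcal/mol. The blind forecast of 4.0 kcal/mol for the gap by which the substituted carbon at sulfur path would lie below the other, both barriers taken in electronic energy above the separated molecules at ωB97M-V/def2-TZVP//B3LYP-D3(BJ)/def2-SVP in the gas phase, came out 0.7 kcal/mol too small, which counts as a hit.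

Now put the two paths side by side. The substituted carbon at sulfur path is favoured over the substituted carbon at carbon path, of the paths computed, and in the calculation the barrier in electronic energy above the separated molecules at ωB97M-V/def2-TZVP//B3LYP-D3(BJ)/def2-SVP in the gas phase of the substituted carbon at carbon path lies 4.7 kcal/mol above that of the substituted carbon at sulfur path.

Next, go to the transition states themselves. What has happened to the forming bonds at each one? The bond orders are of Wiberg's kind, in the IAO basis, at B3LYP-D3(BJ)/def2-SVP. On the substituted carbon at carbon path, the optimised structure has 2.24 Å for C1-C6 and 2.60 Å for S5-C8 at the transition state of the substituted carbon at carbon path. How far have these two bonds come? C1-C6 stands at 33% of its change in bond order, and S5-C8 stands at 33% of its change in bond order.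

Turn now to the substituted carbon at sulfur path, where you find 2.19 Å for C1-C8 and 3.04 Å for S5-C6 at the transition state of the substituted carbon at sulfur path. And how far have these two come? C1-C8 stands at 31% of its change in bond order, and S5-C6 stands at 18% of its change in bond order. Where do the two saddle points stand along their paths? The transition state is early in both paths.

What about the products? Set `CO[C@@]1(C)CSN=C1c1ccccc1` beside `CO[C@]1(C)CC(c2ccccc2)=NS1`: the reaction energy in electronic energy between the separate, relaxed molecules of the two sides at ωB97M-V/def2-TZVP//B3LYP-D3(BJ)/def2-SVP in the gas phase on the substituted carbon at sulfur path, -48.3 kcal/mol, is lower than that on the substituted carbon at carbon path, -45.3 kcal/mol.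

A last question: what do the two barriers come to at the level of the geometries? The barrier in electronic energy above the separated molecules at B3LYP-D3(BJ)/def2-SVP in the gas phase on the substituted carbon at sulfur path, 5.9 kcal/mol, is lower than that on the substituted carbon at carbon path, 11.2 kcal/mol.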